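The bonds to be made and broken in `C1CCC([C:5](=[CH2:7])[CH2:9][N:8]=[N+:3]=[N-:1])C1>>C1CCC([C:5]([CH2:7][N:1]=[N+:3]=[N-:8])=[CH2:9])C1` are N1-C7, which forms, and N8-C9, which breaks. As drawn, from left to right, this step is a [3,3]-sigmatropic shift of an allylic azide (Winstein rearrangement). The molecules on the two sides of this step are the same, though atoms have changed places: the step is degenerate. C5 bears a cyclopentyl group and stands between two methylene carbons, C7 and C9, each of which carries two hydrogens. In the reactant, C5 is joined to C7 by a double bond and to C9 by a single bond. C9 carries the azide group through N8, and the nitrogen chain runs from N8 through the formally positive N3 to the formally negative terminal atom N1. The six atoms N1, N3, N8, C9, C5 and C7 make up an open chain, and its two ends, N1 and C7, are the atoms of the new bond. In the product, the azide group is attached to C7 through N1, and N8 is the formally negative terminal atom. C5-C9 rises to a double bond and C5-C7 drops to a single bond, with C9 now the terminal methylene carbon of the new double bond. Geometries from B3LYP-D3(BJ)/def2-SVP; on them electronic energies in the gas phase, barriers from the reactant at its lowest located minimum. Between B3LYP-D3(BJ)/def2-SVP and B3LYP-D3(BJ)/def2-TZVP this step's barrier moves by -1.8 kcal/mol: from 25.0 kcal/mol to 23.2 kcal/mol. The moves of 141 steps computed alike in its class have the median -2.2 kcal/mol; eight of ten moves range from -2.7 kcal/mol to -1.6 kcal/mol: this step lies inside that span. For a next step of this class computed alike, add the class's median to its barrier at B3LYP-D3(BJ)/def2-SVP and allow 0.6 kcal/mol either way for the barrier at B3LYP-D3(BJ)/def2-TZVP: it held in eight of ten or more of these steps. Left as it stands, this step's 25.0 kcal/mol at B3LYP-D3(BJ)/def2-SVP lies 1.8 kcal/mol from its barrier at B3LYP-D3(BJ)/def2-TZVP; the class's median added gives a sum of 22.8 kcal/mol, 0.4 kcal/mol away: within the allowance. This step belongs to the 141 steps counted.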